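The diene `[CH2:4]=[CH:1]/[CH:7]=[CH:3]/COC` carries a methoxymethyl group on its terminus C3, and its other terminus, C4, is a methylene end. In the aldehyde `[O:6]=[CH:9]Cc1ncco1`, the carbonyl carbon C9 bears a methylene group, and this methylene group links it to an oxazole ring. The step is drawn as `COC/[CH:3]=[CH:7]/[CH:1]=[CH2:4].c1coc(C[CH:9]=[O:6])n1>>COC[C@H:3]1[CH:7]=[CH:1][CH2:4][C@H:9](Cc2ncco2)[O:6]1`. The step drawn here, read from left to right, is a hetero-Diels-Alder reaction of a diene with a heterodienophile. Two bonds form, C4-C9 and C3-O6, and a six-membered ring closes. C1-C7 rises to a double bond, while C4-C1, C7-C3 and C9-O6 each drop to a single bond. The saddle point of this path is exo.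

The forecaster reasoned that the methoxymethyl group would do little for the diene through its saturated carbon. It argued that the oxazole ring was one carbon removed from C9 and could not conjugate with the carbonyl group. The aldehyde should then be essentially unactivated, and the forecaster expected a barrier above that of the all-carbon version. As for the energy of reaction, the forecaster reasoned that the carbonyl pi bond was strong and that the new carbon-oxygen bond of the ether was only moderately stronger. It concluded that the reaction would release clearly less energy than a carbocyclic version.

The setting, unless another is named: electronic energy, ωB97M-V/def2-TZVP//B3LYP-D3(BJ)/def2-SVP, the gas phase, with a barrier measured from the separated molecules. The calculation finds a 20.8 kcal/mol barrier at ωB97M-V/def2-TZVP//B3LYP-D3(BJ)/def2-SVP in the gas phase, in electronic energy, above the separated molecules. The blind forecast of 31.0 kcal/mol for the barrier in electronic energy above the separated molecules at ωB97M-V/def2-TZVP//B3LYP-D3(BJ)/def2-SVP in the gas phase lies 10.2 kcal/mol over the calculated value.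

That is one number among several for the same saddle point. Zero-point energy brings a 23.2 kcal/mol barrier at ωB97M-V/def2-TZVP//B3LYP-D3(BJ)/def2-SVP in the gas phase, in electronic energy with zero-point energy, above the separated molecules. Enthalpy comes next, with a 22.1 kcal/mol barrier at ωB97M-V/def2-TZVP//B3LYP-D3(BJ)/def2-SVP in the gas phase, in enthalpy, above the separated molecules. The free energy then stands as a 36.9 kcal/mol barrier at ωB97M-V/def2-TZVP//B3LYP-D3(BJ)/def2-SVP in the gas phase, in free energy (harmonic, 1 atm), above the separated molecules. The treatment of the low modes gives a 37.9 kcal/mol barrier at ωB97M-V/def2-TZVP//B3LYP-D3(BJ)/def2-SVP in the gas phase, in free energy (low modes after Grimme, 1 atm), above the separated molecules. The standard state is the reference concentration or pressure at which every species is taken to stand when a free energy is quoted for dissolved molecules. A change of standard state gives a 35.0 kcal/mol barrier at ωB97M-V/def2-TZVP//B3LYP-D3(BJ)/def2-SVP in the gas phase, in free energy (harmonic, 1 M), above the separated molecules. With the low modes treated in the same way, the figure is a 36.0 kcal/mol barrier at ωB97M-V/def2-TZVP//B3LYP-D3(BJ)/def2-SVP in the gas phase, in free energy (low modes after Grimme, 1 M), above the separated molecules.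

The level of theory is the next thing to vary. Keeping the structures of the saddle point and of the minima on both sides as B3LYP-D3(BJ)/def2-SVP gave them, the barrier in electronic energy above the separated molecules in the gas phase is 14.8 kcal/mol at B3LYP-D3(BJ)/def2-SVP, 19.1 kcal/mol at M06-2X/6-311+G(d,p), 13.3 kcal/mol at PBE0-D3(BJ)/def2-SVP, 16.5 kcal/mol at PBE0-D3(BJ)/def2-TZVP and 20.8 kcal/mol at ωB97M-V/def2-TZVP. Each level can also be set against the level of the geometry. Set against B3LYP-D3(BJ)/def2-SVP, M06-2X/6-311+G(d,p)//B3LYP-D3(BJ)/def2-SVP raises the barrier, counted from the separated molecules, by 4.3 kcal/mol; both barriers are in electronic energy in the gas phase. Set against B3LYP-D3(BJ)/def2-SVP, PBE0-D3(BJ)/def2-SVP//B3LYP-D3(BJ)/def2-SVP lowers the barrier, counted from the separated molecules, by 1.5 kcal/mol; both barriers are in electronic energy in the gas phase. Set against B3LYP-D3(BJ)/def2-SVP, PBE0-D3(BJ)/def2-TZVP//B3LYP-D3(BJ)/def2-SVP raises the barrier, counted from the separated molecules, by 1.7 kcal/mol; both barriers are in electronic energy in the gas phase.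

Continuum solvent models come last. Going from the gas phase to a conductor-like polarizable continuum model of toluene at B3LYP-D3(BJ)/def2-SVP, in electronic energy, raises the barrier, counted from the separated molecules, by 1.5 kcal/mol, and going from the gas phase to the SMD (solvation model based on density) continuum model of toluene at B3LYP-D3(BJ)/def2-SVP, in electronic energy, raises the barrier, counted from the separated molecules, by 1.7 kcal/mol. Going from the gas phase to a conductor-like polarizable continuum model of acetonitrile at B3LYP-D3(BJ)/def2-SVP, in electronic energy, raises the barrier, counted from the separated molecules, by 3.0 kcal/mol, and going from the gas phase to the SMD (solvation model based on density) continuum model of acetonitrile at B3LYP-D3(BJ)/def2-SVP, in electronic energy, raises the barrier, counted from the separated molecules, by 3.0 kcal/mol.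

The path ends with a -23.4 kcal/mol reaction energy at B3LYP-D3(BJ)/def2-SVP in the gas phase, in electronic energy, between the minima at the two ends of the path. The same path shows a -26.1 kcal/mol reaction energy at ωB97M-V/def2-TZVP//B3LYP-D3(BJ)/def2-SVP in the gas phase, in electronic energy, between the minima at the two ends of the path. The two sides have a -29.9 kcal/mol reaction energy at ωB97M-V/def2-TZVP//B3LYP-D3(BJ)/def2-SVP in the gas phase, in electronic energy, between the separate, relaxed molecules of the two sides. The blind forecast of -18.0 kcal/mol for the reaction energy in electronic energy between the separate, relaxed molecules of the two sides at ωB97M-V/def2-TZVP//B3LYP-D3(BJ)/def2-SVP in the gas phase lies 11.9 kcal/mol over the calculated value.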